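Question: follow the ring closure of `C[Si](C)(C)/[C:7](=[CH:4]/[CH:8]=[CH2:9])[CH:3]=[CH2:1]` to `C[Si](C)(C)[C:7]1=[CH:3][CH2:1][CH2:9][CH:8]=[CH:4]1` along its computed path, and say where the transition state lies and how high the barrier is.

The bonds come from the drawn structures. One bond is made: C9-C1 forms, and it joins the two terminal methylene carbons of the open chain. No bond is broken outright. The other changes are shifts of bond order along the chain of carbons that links C1 to C9. C3-C1 drops to a single bond. C7-C3 rises to a double bond. C4-C7 drops to a single bond. C8-C4 rises to a double bond. C9-C8 drops to a single bond. The chain runs C1, C3, C7, C4, C8, C9, so the new bond closes a six-membered ring. The product holds two double bonds where the reactant held three. The trimethylsilyl group stands on C7 in both structures, and its bond to C7 is not among those that change.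

Three things are open. How far apart are C9 and C1 at the start of the stretch in which the bonds change, and what is the energy there? Where on that stretch does the transition state come? How high is the barrier?

Two conventions are needed for the answers. For every energy below, the level is B3LYP-D3(BJ)/def2-SVP in the gas phase and the energies are given in electronic energy, unless something else is named; a barrier is counted from the minimum at the reactant end of the path. For the state of a bond, the bond orders are of Wiberg's kind, in the IAO basis.

Start at the reactant end and look at the two methylene carbons that are to be joined. In the calculation, 3% into the stretch of the path in which the bonds change, the electronic energy at B3LYP-D3(BJ)/def2-SVP in the gas phase stands at 14.1 kcal/mol above the minimum at the reactant end of the path; C9-C1 is 2.69 Å long (bond order 0.08).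

The next thing to look at is the same pair of atoms near the top of the profile, where the distance and the bond order of the new bond tell how things stand. The computed path has this: 49% into that stretch the energy stands at 23.8 kcal/mol; C9-C1 is 2.20 Å long (bond order 0.50). As a mark for the new bond itself, C9-C1 reaches half of its change at 50% of the stretch of the path in which the bonds change.

Where does the transition state lie? On this path, the transition state comes at 44% of that stretch. As to its character, judged by how far the bond changes have come, the transition state is early. Is there any intermediate on the way from the open chain to the ring? On the form of the profile, the path runs in one stage.

How high is the barrier? The top of the path corresponds to a 24.1 kcal/mol barrier in electronic energy above the minimum at the reactant end of the path at B3LYP-D3(BJ)/def2-SVP in the gas phase. A second energy evaluation on the same geometries yields a 27.1 kcal/mol barrier in electronic energy above the minimum at the reactant end of the path at ωB97M-V/def2-TZVP//B3LYP-D3(BJ)/def2-SVP in the gas phase.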